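At the reactant end of the path stand two partners, and every bond is still as drawn on the left of this scheme: `CC(C)/[CH:2]=[S+:7]/[O-:6].c1cc([C:4]#[CH:3])co1>>CC(C)[C@@H:2]1[S:7][O:6][CH:3]=[C:4]1c1ccoc1`. The first partner is the sulfine `CC(C)/[CH:2]=[S+:7]/[O-:6]`. Its carbon, C2, bears one hydrogen and an isopropyl group and is double-bonded to S7, which carries the formal positive charge. S7 is in turn bonded to O6, which carries the formal negative charge. The second partner is the alkyne `c1cc([C:4]#[CH:3])co1`. Its triple bond runs between C4, attached to a ring carbon of the furan, and C3, the terminal carbon with its hydrogen.

As drawn, from left to right, this step is a 1,3-dipolar cycloaddition of a sulfine (a thiocarbonyl oxide) to an alkyne.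

Reading across the arrow, C2 has to join C4 and O6 has to join C3, so two bonds form: C2-C4 and O6-C3. C2-S7 drops to a single bond, and C4-C3 drops to a double bond. The drawn product `CC(C)[C@@H:2]1[S:7][O:6][CH:3]=[C:4]1c1ccoc1` holds C2, S7, O6, C3 and C4 in one ring, with the formal charges gone, the isopropyl group still on C2 and the furan still on C4. C3 keeps its hydrogen. The path between these two ends is a matter for the calculation.

The level is B3LYP-D3(BJ)/def2-SVP in the gas phase and the energies are given in electronic energy, unless something else is named; a barrier is counted from the complex of the two partners. Bond orders are Wiberg bond orders in the IAO basis.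

The atoms to watch are C2 and C4 on one side, O6 and C3 on the other. 1% into the stretch of the path in which the bonds change, the electronic energy at B3LYP-D3(BJ)/def2-SVP in the gas phase stands at 8.2 kcal/mol above the complex of the two partners; C2-C4 is 2.73 Å long (bond order 0.05), O6-C3 is 2.42 Å long (0.08).

The transition state is the point a synthetic chemist looks for. Where on the path does it lie? The transition state comes at 38% of the stretch of the path in which the bonds change. Judged by how far the bond changes have come, the transition state is early. How high is it? The saddle point carries a barrier of 18.6 kcal/mol in electronic energy above the complex of the two partners at B3LYP-D3(BJ)/def2-SVP in the gas phase. Beside that stands a barrier of 27.2 kcal/mol in electronic energy above the complex of the two partners at ωB97M-V/def2-TZVP//B3LYP-D3(BJ)/def2-SVP in the gas phase.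

Does an intermediate stand between the two ends? The path runs in one stage.

Do C2-C4 and O6-C3 change together or one after the other? C2-C4 reaches half of its change at 53% of the stretch of the path in which the bonds change, and O6-C3 reaches half of its change at 48% of that stretch.

Look again at the atom pairs C2 with C4 and O6 with C3. 49% into the stretch of the path in which the bonds change, the electronic energy at B3LYP-D3(BJ)/def2-SVP in the gas phase stands at 15.8 kcal/mol above the complex of the two partners; C2-C4 is 2.24 Å long (bond order 0.44), O6-C3 is 1.84 Å long (0.58). At 49% of that stretch the path is not yet at its end: the energy there lies 74.6 kcal/mol above the minimum at the product end of the path. The step has a reaction energy of -58.8 kcal/mol in electronic energy between the minima at the two ends of the path at B3LYP-D3(BJ)/def2-SVP in the gas phase. The def2-SVP basis is too small for the bonds of oxidised sulfur. B3LYP-D3(BJ)/def2-SVP puts this step's reaction energy too low: on the same geometries ωB97M-V/def2-TZVP gives -47.9 kcal/mol.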